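Note to self on this step: `O=C1CC[N+:3](=[CH2:1])[N-:9]1.Clc1ccccc1C[C:2]#[CH:7]>>O=C1CC[N:3]2[CH2:1][CH:7]=[C:2](Cc3ccccc3Cl)[N:9]12`. The forecaster reasoned straight away that the polarization of the two molecules would decide which new bond would lead. The step drawn here, read from left to right, is a 1,3-dipolar cycloaddition of an azomethine imine to an alkyne. Spelled out, partner A is `[CH2:1]=[N+:3]1CCC(=O)[N-:9]1`, which bears C1, N3 and N9, and partner B is `[CH:7]#[C:2]Cc1ccccc1Cl`, which bears C2 and C7. Reading the drawing: C1 is the methylene carbon on N3, N9 sits in the ring and is bonded to the carbonyl carbon, C7 is the terminal alkyne carbon, and C2 carries the chlorobenzyl group. Two bonds form, C1-C7 and N9-C2. C1-N3 drops to a single bond, and C7-C2 goes from triple to double as drawn.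

Now the forecaster's reading of those ends. The forecaster reasoned that iminium character at N3 would pull electron density off C1 and make it the electrophilic end. It thought N9 would be the nucleophilic end, with its charge damped by delocalization onto the carbonyl group. The forecaster judged C7 to be the more electron-rich and more open end of the alkyne. It expected the substituent on C2 to get in the way at the other end. The forecaster reasoned that C1 should therefore reach toward C7 first, and that N9-C2 should trail because the delocalized nitrogen and the substituted carbon would pair up less eagerly. For the height of the barrier, it reasoned that an alkyne would be a poor partner for a dipole. It expected the joining of two molecules to add an entropy penalty on top of the electronic barrier. The forecaster pictured forming bonds stretched well beyond their product values and an alkyne still distant from its final geometry. That should mean an early transition state.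

Now to the calculation, geometry to begin with. The saddle point has a single imaginary frequency of 380i cm-1. The optimised structure puts C1-C7 at 2.13 Å at the transition state. The forecast of 2.20 Å for C1-C7 was 0.07 Å too long, which counts as a hit. Across the forming ring, the structure has N9-C2 at 2.44 Å. The forecast of 2.50 Å for N9-C2 was 0.06 Å too long, which counts as a hit. For scale, the new bonds end up with C1-C7 at 1.51 Å at the product end of the path and N9-C2 at 1.40 Å.

On to the energies, and here the setting, unless another is named: free energy (low modes after Grimme, 1 atm), PBE0-D3(BJ)/def2-TZVP//B3LYP-D3(BJ)/def2-SVP, the gas phase, with a barrier measured from the separated molecules. Deforming the partners to their saddle-point shapes costs an electronic distortion energy of partner A of 11.8 kcal/mol at B3LYP-D3(BJ)/def2-SVP in the gas phase and an electronic distortion energy of partner B of 10.8 kcal/mol at B3LYP-D3(BJ)/def2-SVP in the gas phase. The other term is an electronic interaction energy of -21.8 kcal/mol between the two distorted partners at the transition state at B3LYP-D3(BJ)/def2-SVP in the gas phase. On the frontier orbitals, the gap from the HOMO of partner B to the LUMO of partner A at B3LYP-D3(BJ)/def2-SVP, 5.1 eV, is smaller than the gap from the HOMO of partner A to the LUMO of partner B at B3LYP-D3(BJ)/def2-SVP, 5.6 eV. For the whole step, the calculation has a -44.6 kcal/mol reaction energy at PBE0-D3(BJ)/def2-TZVP//B3LYP-D3(BJ)/def2-SVP in the gas phase, in free energy (low modes after Grimme, 1 atm), between the separate, relaxed molecules of the two sides. Then the height of the climb: one set of structures, the saddle point and the minima on both sides as optimised at B3LYP-D3(BJ)/def2-SVP, gives a barrier in free energy (low modes after Grimme, 1 atm) above the separated molecules in the gas phase of 16.7 kcal/mol at B3LYP-D3(BJ)/def2-SVP, 22.0 kcal/mol at B3LYP-D3(BJ)/def2-TZVP, 15.8 kcal/mol at PBE0-D3(BJ)/def2-SVP, 22.2 kcal/mol at ωB97X-D/6-311+G(d,p) and 20.5 kcal/mol at PBE0-D3(BJ)/def2-TZVP. The blind forecast of 27.0 kcal/mol for the barrier in free energy (low modes after Grimme, 1 atm) above the separated molecules at PBE0-D3(BJ)/def2-TZVP//B3LYP-D3(BJ)/def2-SVP in the gas phase was 6.5 kcal/mol too high.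

Last question: how far along is the saddle point? Charges are IAO charges and bond orders are Wiberg bond orders in the IAO basis, at B3LYP-D3(BJ)/def2-SVP. The two partners carry a net charge of -0.01 e on partner A at the transition state and a net charge of 0.01 e on partner B at the transition state. Of the bonds being built, the bond order of N9-C2 at the transition state, 0.19, is smaller than that of C1-C7, 0.36. The bonds being given up stand at a bond order of 1.40 for C1-N3 at the transition state and a bond order of 2.51 for C7-C2. Of the stretching of the two forming bonds in the imaginary mode, C1-C7 makes up 77%. Along the path the bonds change in one stage. In terms of progress, C1-C7 has covered 35% of the way to its product bond order at the transition state, and N9-C2 has covered 18% of the way to its product bond order. The two forming bonds have made 27% of their change in bond order on average. The blind forecast that the transition state would be early holds: the saddle point is early. For steps of this kind the more reliable ωB97M-V/def2-TZVP puts the reaction energy about 3 kcal/mol higher than PBE0-D3(BJ)/def2-TZVP does, which would make it about -42 kcal/mol in free energy for this step.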